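I start with the bonds, and I read them off this drawing: `[H]/N=C(/N)[C:5](=O)[C:9](=[O:8])[NH:4]N>>[O+:8]#[C-:9].[H]/N=C(/N)[C:5](=O)[NH:4]N`. N4-C5 has to form. C5-C9 has to break. N4-C9 has to break as well. C9-O8 is drawn double on the left and triple on the right. That makes one new bond and two lost ones.

Now I check the atoms. C5 and C9 are neighbouring carbonyl carbons in the reactant. C5 also carries the carbon that bears a doubly bonded nitrogen and an amino group. N4 sits on C9 and carries a further nitrogen. On the right, N4 is bonded to C5, and C9 has gone off with O8 as carbon monoxide. So one carbonyl unit comes out of the chain, and N4 closes the gap.

I need structures for the path. The saddle point and the minima on both sides were optimised at B3LYP-D3(BJ)/def2-SVP, in the gas phase. Every other level here is a single point on those structures. At the saddle point, three of the four labelled atoms form a ring, and a bond that changes lies outside it.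

My questions are plain. How high is this barrier at the geometry's own level? What do the two single points give? What sign does the reaction energy carry at each level? Which way does each single point shift the barrier, and by how much?

The level is B3LYP-D3(BJ)/def2-SVP in the gas phase and the energies are given in electronic energy, unless something else is named; a barrier is counted from the minimum at the reactant end of the path.

I take the barrier now. The calculation gives the step a 61.2 kcal/mol barrier in electronic energy above the minimum at the reactant end of the path at B3LYP-D3(BJ)/def2-SVP in the gas phase. The first single point returns a 59.9 kcal/mol barrier in electronic energy above the minimum at the reactant end of the path at M06-2X/def2-TZVP//B3LYP-D3(BJ)/def2-SVP in the gas phase. The second single point returns a 59.8 kcal/mol barrier in electronic energy above the minimum at the reactant end of the path at ωB97M-V/def2-TZVP//B3LYP-D3(BJ)/def2-SVP in the gas phase.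

Now the two ends of the path. The optimised minima carry a reaction energy in electronic energy between the minima at the two ends of the path at B3LYP-D3(BJ)/def2-SVP in the gas phase that comes to 4.8 kcal/mol. The first single point on them returns a reaction energy in electronic energy between the minima at the two ends of the path at M06-2X/def2-TZVP//B3LYP-D3(BJ)/def2-SVP in the gas phase that comes to -0.4 kcal/mol. The second one yields a reaction energy in electronic energy between the minima at the two ends of the path at ωB97M-V/def2-TZVP//B3LYP-D3(BJ)/def2-SVP in the gas phase that comes to -1.0 kcal/mol.

Last come the shifts in the barrier, in the same order. For the first single point, set against B3LYP-D3(BJ)/def2-SVP, M06-2X/def2-TZVP//B3LYP-D3(BJ)/def2-SVP lowers the barrier, counted from the minimum at the reactant end of the path, by 1.3 kcal/mol, both in electronic energy in the gas phase. For the second, set against B3LYP-D3(BJ)/def2-SVP, ωB97M-V/def2-TZVP//B3LYP-D3(BJ)/def2-SVP lowers the barrier, counted from the minimum at the reactant end of the path, by 1.4 kcal/mol, both in electronic energy in the gas phase.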